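Let us take this slowly, from the drawing: `CC[C:4]#[N+:5][N-:8]/[C:3](C)=[N:1]/C(C)C>>CC[c:4]1[n:5][n:8][c:3](C)[n:1]1C(C)C`. An ethyl group sits on C4, a methyl group sits on C3, and an isopropyl group sits on N1. N5 bears the formal positive charge and N8 the formal negative charge. The one new bond in the drawing is C4-N1. It closes a five-membered ring in the product. The step drawn here, read from left to right, is a ring closure of an N-imidoyl nitrile imine to a 4H-1,2,4-triazole.

How close do C4 and N1 come at the saddle point? The optimised structure there has a C4-N1 distance of 2.52 Å at the transition state, and the closed ring has a C4-N1 distance of 1.38 Å at the product end of the path. To follow the bonds themselves, we need one convention on the board: bond orders are Wiberg bond orders in the IAO basis and charges are IAO charges, at B3LYP-D3(BJ)/def2-SVP. How far has the new bond come at the saddle point? Here C4-N1 has covered 10% of the way to its product bond order at the transition state. The transition state is early.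

What about the bonds already present along the chain? The reactant is drawn with C4-N5 triple, N8-C3 single and C3-N1 double. At the transition state, the calculation has C4-N5 with a bond order of 2.25 at the transition state, N8-C3 with a bond order of 1.15 and C3-N1 with a bond order of 1.71.

Has charge moved between the two atoms that are joining? We begin at the reactant, with 0.05 e on C4 at the reactant end of the path and -0.39 e on N1. Then, at the saddle point, we write down 0.12 e on C4 at the transition state and -0.37 e on N1.

What does the route between the two ends look like? In the calculation, the path runs in one stage.

Now we can ask how high the climb is, and we fix our terms for that. The setting, unless another is named: electronic energy, M06-2X/def2-TZVP//B3LYP-D3(BJ)/def2-SVP, the gas phase, with a barrier measured from the minimum at the reactant end of the path. For this step, the calculation finds a 4.8 kcal/mol barrier at M06-2X/def2-TZVP//B3LYP-D3(BJ)/def2-SVP in the gas phase, in electronic energy, above the minimum at the reactant end of the path. Does a continuum medium move the figure? As one case, at B3LYP-D3(BJ)/def2-SVP, in electronic energy, the SMD (solvation model based on density) continuum model of acetonitrile in place of the gas phase moves the barrier, counted from the reactant at its lowest located minimum, by 0.3 kcal/mol: the two values count as about the same. And where does the step end? The closed ring lies at a reaction energy of -58.6 kcal/mol at M06-2X/def2-TZVP//B3LYP-D3(BJ)/def2-SVP in the gas phase, in electronic energy, between the minima at the two ends of the path.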